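Which bonds change when these two molecules become one, and what does the step come to?

The ring of atoms in which the bonds change has six members, and the reaction as drawn holds all of them: `N#C[C:3]1=[CH:2]CC[CH:5]=[CH:9]1.C[C:6]#[C:1]C#N>>C[C:6]1=[C:1](C#N)[C@H:5]2CC[C@@H:2]1[C:3](C#N)=[CH:9]2`.

The step drawn here, read from left to right, is a Diels-Alder reaction with an alkyne as the dienophile.

Go round that ring by its labels: C2, C3, C9, C5, C1 and C6. The first four belong to the diene, `N#C[C:3]1=[CH:2]CC[CH:5]=[CH:9]1`, a cyclohexadiene whose double bonds are C2-C3 and C9-C5, with C3-C9 as the single bond between them. C3 carries a cyano group, while C2, C9 and C5 each carry one hydrogen. Two methylene groups link C2 to C5 on the far side of this ring.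

The last two atoms belong to the alkyne, `C[C:6]#[C:1]C#N`. Its triple bond is C6-C1, with a methyl group on C6 and a cyano group on C1.

On the product side stand two new bonds. C2-C6 forms, joining the ring carbon next to the cyano-bearing C3 to the methyl-bearing alkyne carbon. C5-C1 forms at the cyano-bearing alkyne carbon. C2-C3 drops to a single bond, C9-C5 drops to a single bond, and C3-C9 rises to a double bond. C6-C1 is now a double bond.

The product, `C[C:6]1=[C:1](C#N)[C@@H:5]2[CH:9]=[C:3](C#N)[C@H:2]1CC2`, is one bicyclic molecule with C2 and C5 as its bridgeheads, joined by three bridges of two atoms each.

The two reaction energies told here are taken between the separate, relaxed molecules of the two sides, as the product side's energy less the reactant side's; the class is one in which two molecules become one; energies, geometries and harmonic frequencies alike come from B3LYP-D3(BJ)/def2-SVP, gas phase; each species counts as an ideal gas at 1 atm, 298.15 K.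

The correction of this step is +17.8 kcal/mol: its reaction energy is -51.7 kcal/mol in electronic energy and -33.9 kcal/mol in free energy.

The entropy term alone comes to +14.3 kcal/mol: the product is one molecule where two moved and turned freely, and that motion is now vibration; zero-point energy and thermal enthalpy make up the other +3.5 kcal/mol of the correction.

For the 22,021 computed steps of whatever class in which two molecules become one, the largest with 28 non-hydrogen atoms, around a median of +18.1 kcal/mol, four in five of the corrections lie from +16.1 kcal/mol to +19.7 kcal/mol; so a step of no known class is estimated by its electronic reaction energy plus 18.1 kcal/mol, with 2.0 kcal/mol as the margin. That count is mostly of cycloadditions, though, and a whole class of any kind can lie outside its margin, often at about 15 kcal/mol.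

Narrowed to this class (121 counted steps) the median correction is +16.6 kcal/mol and four in five fall between +15.6 kcal/mol and +19.0 kcal/mol; this step's own correction lies inside that range.

To estimate the reaction energy in free energy of a further step of this class, add 16.6 kcal/mol to its electronic reaction energy and allow 2.4 kcal/mol, that range's farthest reach from its median; such a margin covers the correction alone and says nothing of how accurate either reaction energy is.

For this step the count of molecules alone leads to -33.6 kcal/mol, the calculation to -33.9 kcal/mol: a gap of 0.3 kcal/mol, inside the count's margin of 2.0 kcal/mol.

The class's rule, worked likewise: -51.7 kcal/mol plus 16.6 kcal/mol gives -35.1 kcal/mol, 1.2 kcal/mol from the computed -33.9 kcal/mol, inside the class's margin of 2.4 kcal/mol; on this step the rule by the count of molecules is the closer of the two.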